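A: In `C[C@H](c1ccoc1)[CH:2]=[O+:4][BH3-:1]>>C[C@H](c1ccoc1)[CH2:2][O:4][BH2:1]`, C2 carries one hydrogen and a carbon that bears a methyl group and a furan ring, O4 joins C2 to B1, and B1 holds H1 and two further hydrogens. O4 is drawn with a positive charge and B1 with a negative one. As drawn, from left to right, this step is a hydride shift from boron to carbon in the Lewis adduct of a borane and a carbonyl compound.

B: Which bonds change as drawn?

A: H1-C2 forms, B1-H1 breaks, and C2-O4 drops to a single bond.

B: What would one expect from the structures alone?

A: The forecaster expected C2 to accept the hydride readily next to the positive oxygen. The forecaster reasoned that the link between B1 and O4 would hold H1 close to C2. The bent path of the hydride should add somewhat to the barrier.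

B: And the energy of the whole step?

A: The forecaster expected a strong release of energy. It reasoned that a neutral product with a strong boron-oxygen bond would replace the charge-separated adduct. It reasoned as well that the bond from H1 to carbon would outdo the weaker one to boron. Those gains should outweigh the lost carbon-oxygen pi bond.

B: How high is the barrier, then?

A: Energies are given in electronic energy at ωB97M-V/def2-TZVP//B3LYP-D3(BJ)/def2-SVP in the gas phase, unless something else is named, and a barrier is counted from the reactant at its lowest located minimum. The calculation gives a barrier of 15.1 kcal/mol in electronic energy above the reactant at its lowest located minimum at ωB97M-V/def2-TZVP//B3LYP-D3(BJ)/def2-SVP in the gas phase. The blind forecast of 10.0 kcal/mol for the barrier in electronic energy above the reactant at its lowest located minimum at ωB97M-V/def2-TZVP//B3LYP-D3(BJ)/def2-SVP in the gas phase was 5.1 kcal/mol too low.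

B: And once the vibrations enter?

A: Zero-point energy brings a barrier of 14.0 kcal/mol in electronic energy with zero-point energy above the reactant at its lowest located minimum at ωB97M-V/def2-TZVP//B3LYP-D3(BJ)/def2-SVP in the gas phase. Enthalpy comes next with a barrier of 13.8 kcal/mol in enthalpy above the reactant at its lowest located minimum at ωB97M-V/def2-TZVP//B3LYP-D3(BJ)/def2-SVP in the gas phase. Harmonic free energy shows a barrier of 13.3 kcal/mol in free energy (harmonic, 1 atm) above the reactant at its lowest located minimum at ωB97M-V/def2-TZVP//B3LYP-D3(BJ)/def2-SVP in the gas phase.

B: What does the treatment of low modes after Grimme do?

A: It places each vibration's entropy between that of a harmonic oscillator and that of a free rotor, the softer the vibration the closer to the rotor, while zero-point energy and enthalpy stay harmonic. With that treatment the step has a barrier of 13.8 kcal/mol in free energy (low modes after Grimme, 1 atm) above the reactant at its lowest located minimum at ωB97M-V/def2-TZVP//B3LYP-D3(BJ)/def2-SVP in the gas phase.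

B: And the standard state?

A: The harmonic form has a barrier of 13.3 kcal/mol in free energy (harmonic, 1 M) above the reactant at its lowest located minimum at ωB97M-V/def2-TZVP//B3LYP-D3(BJ)/def2-SVP in the gas phase, and the treatment after Grimme has a barrier of 13.8 kcal/mol in free energy (low modes after Grimme, 1 M) above the reactant at its lowest located minimum at ωB97M-V/def2-TZVP//B3LYP-D3(BJ)/def2-SVP in the gas phase.

B: Is there a second starting point for the count?

A: Yes, and the step then has a barrier of 13.9 kcal/mol in electronic energy above the minimum at the reactant end of the path at ωB97M-V/def2-TZVP//B3LYP-D3(BJ)/def2-SVP in the gas phase.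

B: Where does the step lead?

A: The path ends with a -39.2 kcal/mol reaction energy in electronic energy between the minima at the two ends of the path at ωB97M-V/def2-TZVP//B3LYP-D3(BJ)/def2-SVP in the gas phase. The geometry level has a -38.5 kcal/mol reaction energy in electronic energy between the minima at the two ends of the path at B3LYP-D3(BJ)/def2-SVP in the gas phase. The calculation also finds a -38.8 kcal/mol reaction energy in electronic energy between the separate, relaxed molecules of the two sides at ωB97M-V/def2-TZVP//B3LYP-D3(BJ)/def2-SVP in the gas phase. The blind forecast of -32.0 kcal/mol for the reaction energy in electronic energy between the separate, relaxed molecules of the two sides at ωB97M-V/def2-TZVP//B3LYP-D3(BJ)/def2-SVP in the gas phase was 6.8 kcal/mol too high.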